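The reactant `N[C:1]1=[CH:9]C[CH:2]=[N:7]N1` is a six-membered ring with two double bonds drawn in it. C1 carries an exocyclic amino group and is also bonded to a ring nitrogen that bears a hydrogen; that nitrogen is the neighbour of N7. C1 is doubly bonded to C9, and C2 is doubly bonded to N7. A single methylene carbon links C9 and C2. In the product `N[C:1]12N[N:7]1[CH:2]1C[CH:9]12` two new bonds cross the ring. C2-C9 forms, so a three-membered carbon ring closes over the methylene carbon. C1-N7 forms, so a second three-membered ring closes, made of C1, N7 and the ring nitrogen between them. C1-C9 drops to a single bond, and C2-N7 drops to a single bond. At the transition state the reacting atoms C1, C9, C2 and N7 make up a ring of four atoms.

From the structures alone, the forecaster reasoned that the amino group on C1 makes C9 the nucleophilic carbon of the first double bond and that C2 is the electrophilic end of the second. It therefore expected the carbon-carbon bond to change before the carbon-nitrogen bond. The forecaster thought that N7 would swing onto C1 only afterwards, and that this delay would give a path in two stages through a single transition state. The forecaster argued that pairing two double bonds in this way is thermally disfavoured and that the caged product should lie at high energy, so the transition state was expected to be late. The same reasoning led it to expect a barrier beyond those usual for pericyclic reactions.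

Two conventions come before the numbers. For the energies, the level is B3LYP-D3(BJ)/def2-SVP in the gas phase and the energies are given in electronic energy, unless something else is named; a barrier is counted from the minimum at the reactant end of the path. For the bonds, bond orders are Wiberg bond orders in the IAO basis.

The place to look near the reactant end is the pair of contacts across the ring: at 26% of the stretch of the path in which the bonds change the electronic energy at B3LYP-D3(BJ)/def2-SVP in the gas phase is 48.6 kcal/mol above the minimum at the reactant end of the path, with C2-C9 at 1.83 Å (bond order 0.38), C1-N7 at 2.26 Å (0.11). What to watch next is the distance from N7 to C1 and the energy that goes with it. Where does the top of the path lie? In the calculation, the transition state lies at 70% of the stretch of the path in which the bonds change. The height of that point comes out as an 87.3 kcal/mol barrier in electronic energy above the minimum at the reactant end of the path at B3LYP-D3(BJ)/def2-SVP in the gas phase. A single-point energy on the same geometries yields a 79.8 kcal/mol barrier in electronic energy above the minimum at the reactant end of the path at ωB97M-V/def2-TZVP//B3LYP-D3(BJ)/def2-SVP in the gas phase. Regarding the height, the blind forecast of 62.0 kcal/mol for the barrier in electronic energy above the minimum at the reactant end of the path at B3LYP-D3(BJ)/def2-SVP in the gas phase came out 25.3 kcal/mol too low.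

The remaining question for the product end is how the carbon-nitrogen contact stands once the changes in bonding are close to their end: at 98% of the stretch of the path in which the bonds change the electronic energy at B3LYP-D3(BJ)/def2-SVP in the gas phase is 76.7 kcal/mol above the minimum at the reactant end of the path, with C2-C9 at 1.50 Å (bond order 0.96), C1-N7 at 1.63 Å (0.79).

Do the two new bonds change one after the other? The midpoints of the two changes locate them on the path: C2-C9 is half changed at 35% of the stretch of the path in which the bonds change, whereas C1-N7 is half changed at 76% of that stretch. On the sequence, then: the blind forecast that C2-C9 would change before C1-N7 along the path holds: along the path C1-N7 lags behind C2-C9. The forecast that the transition state would be late holds: judged by how far the bond changes have come, the transition state is late. As to the number of stages, the forecast that the path would run in two stages does not hold: the path runs in one stage.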